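The structures of the step, `[H]/N=[CH:8]\[CH3:1].C[C:3](C)=[CH:2]N>>N=[C:8]=[CH2:1].C[CH:3](C)[CH2:2]N`, put an imino group on C8 and make its neighbour, C1, a methyl carbon. C8 also carries H8, and H1 is one of the three hydrogens on C1. In the partner, C3 bears two methyl groups, and C2, joined to it by the carbon-carbon double bond, bears an amino group and one hydrogen. Reading across the arrow, the C8-H8 bond breaks and C3-H8 forms. The C1-H1 bond breaks and C2-H1 forms. C1-C8 rises to a double bond, and C3-C2 drops to a single bond. Two hydrogens thus pass from one molecule to the other, and both carbon skeletons stay as they were.

The saddle point and the minima on both sides were optimised at B3LYP-D3(BJ)/def2-SVP in gas phase, and at the saddle point the reacting atoms form a ring of six atoms. Every other level named here is a single point on those geometries. How high is the barrier of this one saddle point at each level? What reaction energy does each level assign to the step? And how far does each barrier lie from the value at the geometry's own level?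

Energies are given in electronic energy at B3LYP-D3(BJ)/def2-SVP in the gas phase, unless something else is named, and a barrier is counted from the separated molecules. At the level of the optimisation, the step has a barrier in electronic energy above the separated molecules at B3LYP-D3(BJ)/def2-SVP in the gas phase that comes to 60.6 kcal/mol. The next single point on these structures yields a barrier in electronic energy above the separated molecules at B3LYP/def2-SVP//B3LYP-D3(BJ)/def2-SVP in the gas phase that comes to 66.4 kcal/mol. Turning to another functional and another basis set, the calculation arrives at a barrier in electronic energy above the separated molecules at M06-2X/def2-TZVP//B3LYP-D3(BJ)/def2-SVP in the gas phase that comes to 68.7 kcal/mol. The last of the levels gives the saddle point a barrier in electronic energy above the separated molecules at ωB97M-V/def2-TZVP//B3LYP-D3(BJ)/def2-SVP in the gas phase that comes to 68.9 kcal/mol.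

Now the two sides of the reaction. The geometry's own level assigns them an 11.4 kcal/mol reaction energy in electronic energy between the separate, relaxed molecules of the two sides at B3LYP-D3(BJ)/def2-SVP in the gas phase. The first single point yields an 11.7 kcal/mol reaction energy in electronic energy between the separate, relaxed molecules of the two sides at B3LYP/def2-SVP//B3LYP-D3(BJ)/def2-SVP in the gas phase. The next entry for these two sides is a 9.2 kcal/mol reaction energy in electronic energy between the separate, relaxed molecules of the two sides at M06-2X/def2-TZVP//B3LYP-D3(BJ)/def2-SVP in the gas phase. The last is a 9.6 kcal/mol reaction energy in electronic energy between the separate, relaxed molecules of the two sides at ωB97M-V/def2-TZVP//B3LYP-D3(BJ)/def2-SVP in the gas phase.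

What remains is the distance of each barrier from the geometry's own level, taken in the same order. What does the dispersion term contribute to this saddle point? At B3LYP-D3(BJ)/def2-SVP, in electronic energy, the D3(BJ) dispersion term lowers the barrier, counted from the separated molecules, by 5.8 kcal/mol. The next level brings a different functional and a different basis set: set against B3LYP-D3(BJ)/def2-SVP, M06-2X/def2-TZVP//B3LYP-D3(BJ)/def2-SVP raises the barrier, counted from the separated molecules, by 8.1 kcal/mol, both in electronic energy in the gas phase. For the last level the comparison runs the same way: set against B3LYP-D3(BJ)/def2-SVP, ωB97M-V/def2-TZVP//B3LYP-D3(BJ)/def2-SVP raises the barrier, counted from the separated molecules, by 8.3 kcal/mol, both in electronic energy in the gas phase.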